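`C[C:3]1=[C:4](c2ccccn2)[O:2][C:1](=[O:10])[C:7]1=[O:5]`

The bonds to break are O2-C1 and C1-C7, in this reaction: `C[C:3]1=[C:4](c2ccccn2)[O:2][C:1](=[O:10])[C:7]1=[O:5]>>C[C:3]([C:4](c1ccccn1)=[O:2])=[C:7]=[O:5].[C-:1]#[O+:10]`. No bond has to form between atoms that were apart. The starting ring has five atoms: C1, O2, C4, C3 and C7. C1 carries O10 and is bonded to both O2 and C7, so cutting those two bonds lifts C1 out with O10 as a separate molecule of carbon monoxide. What stays behind is an open chain. O2-C4 rises to a double bond, C3-C4 drops to a single bond and C7-C3 rises to a double bond, while C1-O10 rises to a triple bond. C7 keeps O5, C3 keeps its methyl group and C4 keeps its pyridine ring.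

As drawn, from left to right, this step is a loss of carbon monoxide from a furan-2,3-dione to an alpha-oxoketene.

As a synthetic chemist I want the price of this step, and I want to know how much that price depends on the level behind it. The saddle point and the minima on both sides were optimised at B3LYP-D3(BJ)/def2-SVP. Every other level is a single point on those same geometries. How high is the barrier? What does each other level give for this one saddle point, and for the two sides of the step? How far does each barrier stand from the number at the geometry's own level?

The level is B3LYP-D3(BJ)/def2-SVP in the gas phase and the energies are given in electronic energy, unless something else is named; a barrier is counted from the reactant at its lowest located minimum. For this saddle point the calculation arrives at a barrier in electronic energy above the reactant at its lowest located minimum at B3LYP-D3(BJ)/def2-SVP in the gas phase that comes to 35.5 kcal/mol.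

Now the single points on the same structures. The first brings a barrier in electronic energy above the reactant at its lowest located minimum at B3LYP/6-31G(d)//B3LYP-D3(BJ)/def2-SVP in the gas phase that comes to 34.3 kcal/mol. Next comes a barrier in electronic energy above the reactant at its lowest located minimum at M06-2X/6-31G(d)//B3LYP-D3(BJ)/def2-SVP in the gas phase that comes to 36.7 kcal/mol. The third single point yields a barrier in electronic energy above the reactant at its lowest located minimum at PBE0-D3(BJ)/def2-SVP//B3LYP-D3(BJ)/def2-SVP in the gas phase that comes to 42.4 kcal/mol. The fourth brings a barrier in electronic energy above the reactant at its lowest located minimum at ωB97M-V/def2-TZVP//B3LYP-D3(BJ)/def2-SVP in the gas phase that comes to 34.1 kcal/mol. The fifth yields a barrier in electronic energy above the reactant at its lowest located minimum at ωB97X-D/6-311+G(d,p)//B3LYP-D3(BJ)/def2-SVP in the gas phase that comes to 35.6 kcal/mol.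

Now the two sides of the step, with C1 and O10 gone as a separate molecule. The starting figure is a reaction energy of 26.9 kcal/mol in electronic energy between the separate, relaxed molecules of the two sides at B3LYP-D3(BJ)/def2-SVP in the gas phase. The first single point brings a reaction energy of 23.6 kcal/mol in electronic energy between the separate, relaxed molecules of the two sides at B3LYP/6-31G(d)//B3LYP-D3(BJ)/def2-SVP in the gas phase. Next comes a reaction energy of 24.2 kcal/mol in electronic energy between the separate, relaxed molecules of the two sides at M06-2X/6-31G(d)//B3LYP-D3(BJ)/def2-SVP in the gas phase. The third yields a reaction energy of 34.8 kcal/mol in electronic energy between the separate, relaxed molecules of the two sides at PBE0-D3(BJ)/def2-SVP//B3LYP-D3(BJ)/def2-SVP in the gas phase. The fourth brings a reaction energy of 18.6 kcal/mol in electronic energy between the separate, relaxed molecules of the two sides at ωB97M-V/def2-TZVP//B3LYP-D3(BJ)/def2-SVP in the gas phase. The fifth yields a reaction energy of 20.3 kcal/mol in electronic energy between the separate, relaxed molecules of the two sides at ωB97X-D/6-311+G(d,p)//B3LYP-D3(BJ)/def2-SVP in the gas phase.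

That leaves the distance of each barrier from the geometry's own number, with the levels taken in the same order. For the first single point, in electronic energy in the gas phase, the change from B3LYP-D3(BJ)/def2-SVP to B3LYP/6-31G(d)//B3LYP-D3(BJ)/def2-SVP lowers the barrier, counted from the reactant at its lowest located minimum, by 1.1 kcal/mol. For the second, in electronic energy in the gas phase, the change from B3LYP-D3(BJ)/def2-SVP to M06-2X/6-31G(d)//B3LYP-D3(BJ)/def2-SVP raises the barrier, counted from the reactant at its lowest located minimum, by 1.3 kcal/mol. For the third, in electronic energy in the gas phase, the change from B3LYP-D3(BJ)/def2-SVP to PBE0-D3(BJ)/def2-SVP//B3LYP-D3(BJ)/def2-SVP raises the barrier, counted from the reactant at its lowest located minimum, by 7.0 kcal/mol. For the fourth, in electronic energy in the gas phase, the change from B3LYP-D3(BJ)/def2-SVP to ωB97M-V/def2-TZVP//B3LYP-D3(BJ)/def2-SVP lowers the barrier, counted from the reactant at its lowest located minimum, by 1.4 kcal/mol. For the fifth, in electronic energy in the gas phase, the change from B3LYP-D3(BJ)/def2-SVP to ωB97X-D/6-311+G(d,p)//B3LYP-D3(BJ)/def2-SVP moves the barrier, counted from the reactant at its lowest located minimum, by 0.1 kcal/mol, which counts as about the same.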